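On the left of the board we draw the azide `CC(C)(C)[N:1]=[N+:6]=[N-:9]`: a tert-butyl group sits on N1, and N6 and N9 carry no other group. Beside it goes the alkene `C[C:2](C)=[CH2:5]`, with two methyl groups on C2 and two hydrogens on C5. The second alkene is `CO[C:2](C)=[CH2:5]`: C2 now carries one methyl group and one methoxy group, with the oxygen bonded directly to C2, and C5 is untouched. That is the one change we make. We write the step for the methyl member as `CC(C)(C)[N:1]=[N+:6]=[N-:9].C[C:2](C)=[CH2:5]>>CC(C)(C)[N:1]1[N:6]=[N:9][C:2](C)(C)[CH2:5]1`. N1 bonds to C5 and N9 bonds to C2, so two bonds form and a ring of five atoms closes. C5-C2 drops to a single bond, and so does N1-N6. The changed group therefore sits on an atom that gains a bond.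

What might the oxygen do there? The forecaster reasoned that a methoxy group on C2 would donate into the alkene and concentrate electron density on C5. It reasoned that N1 should then bond to C5 earlier and more easily. Partial positive character should develop on C2 as C5 is attacked. The forecaster thought an oxygen lone pair next to C2 would stabilize that charge, while a methyl group would give only weak help. The forecaster concluded that the methoxy member would have the lower barrier, and it guessed a definite size for the gap.

The setting, unless another is named: electronic energy, ωB97M-V/def2-TZVP//B3LYP-D3(BJ)/def2-SVP, the gas phase, with a barrier measured from the separated molecules. For the ordering of the two members, the blind forecast that the methoxy member would have the lower barrier does not hold: the barrier in electronic energy above the separated molecules at ωB97M-V/def2-TZVP//B3LYP-D3(BJ)/def2-SVP in the gas phase for the methyl member, 21.9 kcal/mol, is lower than that for the methoxy member, 28.0 kcal/mol. The blind forecast of 4.0 kcal/mol for the gap by which the methoxy member would lie below the other, both barriers taken in electronic energy above the separated molecules at ωB97M-V/def2-TZVP//B3LYP-D3(BJ)/def2-SVP in the gas phase, came out 10.1 kcal/mol too large. With a methoxy group on C2 in place of a methyl group, the barrier in electronic energy above the separated molecules at ωB97M-V/def2-TZVP//B3LYP-D3(BJ)/def2-SVP in the gas phase of the methoxy member lies 6.1 kcal/mol above that of the methyl member.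

Now we look at each transition state, one new bond at a time. We look at C2, the carbon that carries the changed group, and at its new bond N9-C2. Then we go to the other end of the alkene and its new bond N1-C5. Bond orders are Wiberg bond orders in the IAO basis, at B3LYP-D3(BJ)/def2-SVP. N1-C5 and N9-C2 are about equally far along at the transition state of the methoxy member. The two members are about the same in the mean share of their change in bond order that the two forming bonds have made, the share of its change in bond order that N1-C5 has made, the share of its change in bond order that N9-C2 has made and the synchronicity, all at the transition state. The transition state is early in both members.

The step ends at the two rings `CC1(C)CN(C(C)(C)C)N=N1` and `CO[C@@]1(C)CN(C(C)(C)C)N=N1`. Counting from the starting molecules to these rings, the reaction energy in electronic energy between the separate, relaxed molecules of the two sides at ωB97M-V/def2-TZVP//B3LYP-D3(BJ)/def2-SVP in the gas phase for the methoxy member, -26.8 kcal/mol, is higher than that for the methyl member, -30.5 kcal/mol. We close the board with one other pair of barriers: the barrier in electronic energy above the separated molecules at B3LYP-D3(BJ)/def2-SVP in the gas phase for the methyl member, 16.1 kcal/mol, is lower than that for the methoxy member, 21.4 kcal/mol.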